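Two bonds have to be made in `Clc1ccc([CH:6]=[N+:3]=[N-:1])cc1.C/[CH:2]=[CH:5]/C=O>>C[C@@H:2]1[C@@H:6](c2ccc(Cl)cc2)[N:3]=[N:1][C@H:5]1C=O`: C6-C2 and N1-C5. No bond is drawn as broken outright. C6-N3 drops to a single bond, C2-C5 drops to a single bond, and N1-N3 is drawn double on both sides. C6 carries the chlorophenyl ring, C2 the methyl group and C5 the carbonyl group. C6, N3, N1, C5 and C2 then make up a ring of five atoms in the product. As drawn, from left to right, this step is a 1,3-dipolar cycloaddition of a diazo compound to an alkene.

The saddle point and the minima on both sides were optimised at B3LYP-D3(BJ)/def2-SVP; every other level in this discussion is a single point on those geometries. At the saddle point the reacting atoms form a ring of five atoms, and the carbonyl group on C5 is s-cis, its oxygen on the same side of its bond to C5 as the double bond C2-C5. How high is the barrier to this structure, and what is the reaction energy? How far do these numbers differ from one level to another?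

Energies are given in electronic energy at B3LYP-D3(BJ)/def2-SVP in the gas phase and a barrier is counted from the separated molecules, unless something else is named. The calculation gives a 6.7 kcal/mol barrier in electronic energy above the separated molecules at B3LYP-D3(BJ)/def2-SVP in the gas phase. The step as a whole comes with a -23.4 kcal/mol reaction energy in electronic energy between the separate, relaxed molecules of the two sides at B3LYP-D3(BJ)/def2-SVP in the gas phase.

The basis set is the next thing to change in the name of the level. What does B3LYP-D3(BJ)/def2-TZVP give? Its single points yield a 10.3 kcal/mol barrier in electronic energy above the separated molecules at B3LYP-D3(BJ)/def2-TZVP//B3LYP-D3(BJ)/def2-SVP in the gas phase. For the step as a whole they yield a -18.7 kcal/mol reaction energy in electronic energy between the separate, relaxed molecules of the two sides at B3LYP-D3(BJ)/def2-TZVP//B3LYP-D3(BJ)/def2-SVP in the gas phase. Going from B3LYP-D3(BJ)/def2-SVP to B3LYP-D3(BJ)/def2-TZVP//B3LYP-D3(BJ)/def2-SVP, in electronic energy in the gas phase, raises the barrier, counted from the separated molecules, by 3.6 kcal/mol.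

One more level from this family comes next. Here the saddle point comes with a 14.6 kcal/mol barrier in electronic energy above the separated molecules at B3LYP/6-31G(d)//B3LYP-D3(BJ)/def2-SVP in the gas phase. The two sides of the step are separated by a -18.7 kcal/mol reaction energy in electronic energy between the separate, relaxed molecules of the two sides at B3LYP/6-31G(d)//B3LYP-D3(BJ)/def2-SVP in the gas phase. Going from B3LYP-D3(BJ)/def2-SVP to B3LYP/6-31G(d)//B3LYP-D3(BJ)/def2-SVP, in electronic energy in the gas phase, raises the barrier, counted from the separated molecules, by 7.9 kcal/mol.

Three levels with other functionals remain, and the next two share one basis set. What does M06-2X/def2-TZVP give for the same questions? The single points yield a 12.9 kcal/mol barrier in electronic energy above the separated molecules at M06-2X/def2-TZVP//B3LYP-D3(BJ)/def2-SVP in the gas phase. The step comes with a -26.1 kcal/mol reaction energy in electronic energy between the separate, relaxed molecules of the two sides at M06-2X/def2-TZVP//B3LYP-D3(BJ)/def2-SVP in the gas phase. Going from B3LYP-D3(BJ)/def2-SVP to M06-2X/def2-TZVP//B3LYP-D3(BJ)/def2-SVP, in electronic energy in the gas phase, raises the barrier, counted from the separated molecules, by 6.2 kcal/mol.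

Then comes ωB97M-V/def2-TZVP. Its calculation has a 10.7 kcal/mol barrier in electronic energy above the separated molecules at ωB97M-V/def2-TZVP//B3LYP-D3(BJ)/def2-SVP in the gas phase. The two sides of the step stand apart by a -31.3 kcal/mol reaction energy in electronic energy between the separate, relaxed molecules of the two sides at ωB97M-V/def2-TZVP//B3LYP-D3(BJ)/def2-SVP in the gas phase. Going from B3LYP-D3(BJ)/def2-SVP to ωB97M-V/def2-TZVP//B3LYP-D3(BJ)/def2-SVP, in electronic energy in the gas phase, raises the barrier, counted from the separated molecules, by 4.0 kcal/mol.

The remaining level, ωB97X-D/6-311+G(d,p), carries a basis set of its own name. Its single points yield a 10.3 kcal/mol barrier in electronic energy above the separated molecules at ωB97X-D/6-311+G(d,p)//B3LYP-D3(BJ)/def2-SVP in the gas phase. For the step as a whole they yield a -30.8 kcal/mol reaction energy in electronic energy between the separate, relaxed molecules of the two sides at ωB97X-D/6-311+G(d,p)//B3LYP-D3(BJ)/def2-SVP in the gas phase. Going from B3LYP-D3(BJ)/def2-SVP to ωB97X-D/6-311+G(d,p)//B3LYP-D3(BJ)/def2-SVP, in electronic energy in the gas phase, raises the barrier, counted from the separated molecules, by 3.6 kcal/mol.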